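The ring of atoms in which the bonds change closes in the reaction `[N-:3]=[N+:7]=[O:5].FC(F)C[C:2]#[CH:4]>>FC(F)C[c:2]1[o:5][n:7][n:3][cH:4]1`. The step drawn here, read from left to right, is a 1,3-dipolar cycloaddition of nitrous oxide to an alkyne. On the left stands nitrous oxide, an open chain of three atoms with N7 in the middle, drawn with a formal positive charge on N7, a formal negative charge on N3, and double bonds to both ends. Beside it stands a terminal alkyne, whose triple bond C2-C4 has a hydrogen on C4 and, on C2, a difluoroethyl chain joined through its methylene end. On the right stands one molecule, an oxadiazole whose five-membered ring holds O5, N7, N3, C4 and C2, with neither formal charge left. Two bonds are new on the product side: O5-C2 forms at the carbon that bears the chain, and N3-C4 forms at the carbon that bears the hydrogen. No pair of atoms loses its bond outright. O5-N7 drops to a single bond. C2-C4, triple in the alkyne, is a double bond in the ring. A single level serves throughout, B3LYP-D3(BJ)/def2-SVP in the gas phase, for geometries and harmonic frequencies too; each reaction energy is the difference between the separate, relaxed molecules of the two sides: what the product side has, less what the reactant side has; in this class two molecules become one. This step's reaction energy is -45.7 kcal/mol in electronic energy and -42.1 kcal/mol with zero-point energy: a correction of +3.6 kcal/mol. The correction is a change in zero-point energy, the energy that every vibration keeps even at absolute zero: two molecules end as one, so free motion has turned into further vibrations, and the product side holds more zero-point energy. Over all 30,156 computed steps in which two molecules become one, whatever their class, none larger than 28 non-hydrogen atoms, the middle one of the corrections is +4.5 kcal/mol; four in five stay between +3.4 kcal/mol and +5.6 kcal/mol; so the rule by the count of molecules reads, for a step of no known class: its electronic reaction energy plus 4.5 kcal/mol, with 1.1 kcal/mol as the margin. That margin comes from the classes counted, most of them cycloadditions, and holds less often outside them. For the 119 steps counted in this class alone the correction has a median of +3.6 kcal/mol and spans +3.3 kcal/mol to +3.8 kcal/mol in four cases of five; this step's own correction lies inside that range. To estimate the reaction energy with zero-point energy of a further step of this class, add 3.6 kcal/mol to its electronic reaction energy and allow a margin of 0.3 kcal/mol, that range's farthest reach from its median, which covers at least four in five of the counted steps; the two margins come from how far the corrections scatter; the error of the level itself is in neither. On this step, by the count of molecules alone, -45.7 kcal/mol plus 4.5 kcal/mol gives -41.2 kcal/mol, which lies 0.9 kcal/mol from the computed -42.1 kcal/mol: inside the count's margin of 1.1 kcal/mol. With the class's median, -45.7 kcal/mol plus 3.6 kcal/mol, the estimate for this step, -42.1 kcal/mol, meets the computed value to the tenth; on this step the class's rule is the closer of the two.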